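At the reactant end there are two separate molecules, and the only safe ground is what is drawn. The azide `Fc1ccc([N:6]=[N+:3]=[N-:9])cc1` carries a chain of three nitrogens. N6 is bonded to the fluorinated benzene ring, N3 stands in the middle of the chain, and N9 is the terminal atom. The alkyne `C[C:2]#[C:7]c1ccco1` has its triple bond between C2 and C7; C2 bears the methyl group and C7 bears the furan ring. The two ends of that triple bond are therefore distinct. The reaction as drawn is `Fc1ccc([N:6]=[N+:3]=[N-:9])cc1.C[C:2]#[C:7]c1ccco1>>C[c:2]1[n:9][n:3][n:6](-c2ccc(F)cc2)[c:7]1-c1ccco1`. The step drawn here, read from left to right, is a 1,3-dipolar cycloaddition of an azide to an alkyne.

Now read the right-hand side with care. The product `C[c:2]1[n:9][n:3][n:6](-c2ccc(F)cc2)[c:7]1-c1ccco1` holds a new five-membered ring. Two bonds must be made to close it: N6-C7 and N9-C2. Trust the labels, and check them anyway: N6 is joined to C7, the carbon with the furan ring, and N9 is joined to C2, the carbon with the methyl group. C7-C2 is drawn triple on the left and stands in the new ring on the right. N3-N9 is drawn double on the left and stands in that ring as well. The fluorine and the furan ring appear on both sides of the arrow, untouched as drawn.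

A drawing carries no energy and no distance. From here on, every figure comes from the calculation. One convention comes along with them: unless something else is named, an energy here is an electronic energy at B3LYP-D3(BJ)/def2-SVP in the gas phase and a barrier is counted from the complex of the two partners. For the bonds, bond orders are Wiberg bond orders in the IAO basis.

How high is the barrier, then? The calculation gives a 22.7 kcal/mol barrier above the complex of the two partners, in electronic energy at B3LYP-D3(BJ)/def2-SVP in the gas phase. Beside it stands a 26.7 kcal/mol barrier above the complex of the two partners, in electronic energy at ωB97M-V/def2-TZVP//B3LYP-D3(BJ)/def2-SVP in the gas phase.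

Where on the path does the transition state lie? 26% of the stretch of the path in which the bonds change lies before the transition state. And how far have the bond changes come there? Judged by how far the bond changes have come at the transition state, 22% on average (under 40% early, over 60% late), the transition state is early; the per cent of the stretch says where it lies on the way, which is another measure.

What actually separates N6 from C7, and N9 from C2, on the climb? Once 25% of the stretch of the path in which the bonds change lies behind, the electronic energy at B3LYP-D3(BJ)/def2-SVP in the gas phase has come to 22.6 kcal/mol above the complex of the two partners; N6-C7 measures 2.33 Å (bond order 0.20), N9-C2 measures 2.09 Å (0.33).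

Keep to the same four atoms: N6, C7, N9 and C2. What has become of N6-C7 and N9-C2 at the close of the stretch in which they change? Once 100% of that stretch lies behind, the energy has come to -40.2 kcal/mol; N6-C7 measures 1.46 Å (bond order 1.13), N9-C2 measures 1.37 Å (1.29). The point at 100% of that stretch is not the path's end: its energy stands 19.4 kcal/mol above the minimum at the product end of the path. The calculation arrives at a reaction energy that comes to -59.6 kcal/mol between the minima at the two ends of the path, in electronic energy at B3LYP-D3(BJ)/def2-SVP in the gas phase.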